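In `N#CC[N:2]=[N+:6]=[N-:3].COC[C:5]#[C:7]C>>COC[c:5]1[n:3][n:6][n:2](CC#N)[c:7]1C`, the bonds to be made are N2-C7 and N3-C5, and no bond has to be broken outright. As drawn, from left to right, this step is a 1,3-dipolar cycloaddition of an azide to an alkyne. The azide is a chain of three nitrogen atoms: N2 carries a cyanomethyl group, a methylene carbon joined to a cyano group; the middle atom N6 bears the formal positive charge; and the terminal atom N3 bears the formal negative charge. The alkyne is unsymmetrical: its triple bond C7-C5 has a methyl group on C7 and a methoxymethyl group on C5. Both alkyne carbons carry a carbon substituent, and neither carries a hydrogen. C7-C5 drops to a double bond, and N2-N6 drops to a single bond. The product is a neutral triazole, with a new five-membered ring of three nitrogen atoms and two carbon atoms in which N2 bears the cyanomethyl group, C7 the methyl group and C5 the methoxymethyl group. Barriers from the complex of the two partners, in electronic energy, in the gas phase, on geometries optimised at B3LYP-D3(BJ)/def2-SVP. At M06-2X/def2-TZVP this step's barrier is 25.1 kcal/mol, at ωB97M-V/def2-TZVP 22.5 kcal/mol: a move by -2.6 kcal/mol. Computed alike, 93 steps of its class show a median move of -2.4 kcal/mol; eight of ten of those steps lie between -2.8 kcal/mol and -1.9 kcal/mol: this step lies inside that span. On a next step computed alike the M06-2X/def2-TZVP barrier and the class's median together estimate the barrier that ωB97M-V/def2-TZVP would give, allowance 0.5 kcal/mol: among the steps counted the allowance covered eight of ten or more. This step's own barriers, 25.1 kcal/mol at M06-2X/def2-TZVP and 22.5 kcal/mol at ωB97M-V/def2-TZVP, differ by 2.6 kcal/mol; once the median is added the distance is 0.2 kcal/mol (the sum: 22.7 kcal/mol): within the allowance. This step is one of the 93 steps counted.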